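First the groups beside the moving bond, in this molecule: `C[CH2:9][O:1][c:2]1[cH:12]cc2[nH]c[cH:4][c:10]2[c:3]1-[c:5]1[cH:7]c2c(c[c:8]1[CH3:6])c(nc(n2)N)N`. That bond joins C3 on the indole part to C5 on the diaminoquinazoline part. Around C3-C5, C10 belongs to a fused ring, C2 bears an ether oxygen, C7 bears a hydrogen and C8 bears a methyl group. The fused ring at C10 is the five-membered ring of the indole, with H4 on the carbon bonded to C10, and the methyl carbon on C8 carries H6. O1 holds the ethyl group through C9, and C12 is the ring neighbour of C2. The step is a biaryl-type turn through the plane. In the flat form C2 lines up with C7, and C10 with C8. The source of energies and coordinates is a neural network potential, OrbMol v2.

The forecaster saw a bare hydrogen only at C7 and reasoned that, with the other flanking positions occupied, the starting form would sit not far from a right angle between the rings, a little short of it as the two sides were unequal and the ethoxy oxygen was small. In the flat passage, the oxygen sliding past H7 was taken as the milder contact, with the ethyl group swinging outward toward C12, perhaps even making that contact weakly attractive. The hard contact was placed on the other side, where the methyl on C8 had to pass C10 and H4. The forecaster judged that the five-membered ring splayed H4 away from C3, which softened this meeting compared with a six-membered fused analogue. The transition state was also thought able to relieve strain by bending the exocyclic bonds, widening angles, twisting the rings out of plane and turning the methyl. Even so, a methyl against a ring-fusion carbon and hydrogen, plus oxygen against hydrogen, was judged to cost substantial energy with little conjugation gained to offset it, and the forecaster committed to a sizable barrier.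

Now the calculation, energies first. The scale is gas-phase electronic energy, from the starting minimum. The path from the first minimum to the second minimum crosses a barrier of 33.1 kcal/mol. A single starting conformer underlies the barrier. On the barrier the forecaster said 18.0 kcal/mol, which is 15.1 kcal/mol too low. The same transition state presents a barrier of 32.0 kcal/mol for the way back. Counted from the start, the final form is 1.1 kcal/mol higher.

Next the geometry, reading the ring planes first and the contacts after. At the saddle point the angle between the two ring planes comes to 9°; it is about 65° in the first minimum and about 80° in the second minimum. The forecast of 78° for the twist at the start was about 13° too wide. The torsion C2-C3-C5-C8 is 176° in the transition state. At the transition state the angle C3-C5-C8 comes to 128°; it is 120° in the first minimum and 119° in the second minimum. Where C2 passes C7, the nearest approach is O1···H7 at 1.98 Å. At the saddle point, where C10 meets C8, H4···H6 is down to 1.86 Å. The potential was fitted to ωB97M-V in def2-TZVPD. O1-C2 turns as well on the way. The passage with C2 facing C8 was not computed.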